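`CO[C:5]1=[CH:9][CH:2]=[CH:4]CC1.CC(=O)[C:8]#[CH:7]`

The ring of six atoms in which the bonds change at the saddle point, C5, C9, C2, C4, C7 and C8, belongs to the step `CO[C:5]1=[CH:9][CH:2]=[CH:4]CC1.CC(=O)[C:8]#[CH:7]>>CO[C@:5]12CC[C@H:4]([CH:2]=[CH:9]1)[CH:7]=[C:8]2C(C)=O`. The diene `CO[C:5]1=[CH:9][CH:2]=[CH:4]CC1` carries a methoxy group on C5, and the alkyne `[CH:7]#[C:8]C(C)=O` carries an acetyl group on C8. Read from the drawing, C5-C8 and C4-C7 are the new bonds. C9-C2 rises to a double bond, while C5-C9 and C2-C4 each drop to a single bond. C8-C7, drawn triple in the alkyne, is drawn double in the product. C5 and C4 are the bridgehead atoms of the product, linked by three bridges: C9 and C2, C8 and C7, and two ring methylene carbons.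

As drawn, from left to right, this step is a Diels-Alder reaction with an alkyne as the dienophile. Turning an acyl group about its bond to the alkyne carbon can give more than one saddle point, and only one of them is given here, so its barrier is not shown to be the lowest; in a check of twelve reactions of ester and ketone alkynes (b3lyp-d3bj with def2-svp, three starts each, one group turned) two or three were found, the next about as high as the lowest on ten.

How high is the barrier of this step, and how far does its number differ from level to level? The saddle point and the minima on both sides were optimised at B3LYP-D3(BJ)/def2-SVP, and every other level here is a single point on those geometries. The level is B3LYP-D3(BJ)/def2-SVP in the gas phase, the energies are given in electronic energy and a barrier is counted from the separated molecules, unless something else is named. For the geometry's own level, the calculation finds a 7.0 kcal/mol barrier at B3LYP-D3(BJ)/def2-SVP in the gas phase, in electronic energy, above the separated molecules. Beside it stands a reaction energy of -46.7 kcal/mol at B3LYP-D3(BJ)/def2-SVP in the gas phase, in electronic energy, between the separate, relaxed molecules of the two sides.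

What happens when the functional changes and the basis set stays? On those geometries, the calculation yields a 5.9 kcal/mol barrier at PBE0-D3(BJ)/def2-SVP//B3LYP-D3(BJ)/def2-SVP in the gas phase, in electronic energy, above the separated molecules. With it comes a reaction energy of -56.4 kcal/mol at PBE0-D3(BJ)/def2-SVP//B3LYP-D3(BJ)/def2-SVP in the gas phase, in electronic energy, between the separate, relaxed molecules of the two sides. Going from B3LYP-D3(BJ)/def2-SVP to PBE0-D3(BJ)/def2-SVP//B3LYP-D3(BJ)/def2-SVP, in electronic energy in the gas phase, lowers the barrier, counted from the separated molecules, by 1.1 kcal/mol.

The next two levels share another basis set and differ in functional. The first of the pair yields a 16.8 kcal/mol barrier at B3LYP/6-31G(d)//B3LYP-D3(BJ)/def2-SVP in the gas phase, in electronic energy, above the separated molecules. Its companion number is a reaction energy of -36.7 kcal/mol at B3LYP/6-31G(d)//B3LYP-D3(BJ)/def2-SVP in the gas phase, in electronic energy, between the separate, relaxed molecules of the two sides. Going from B3LYP-D3(BJ)/def2-SVP to B3LYP/6-31G(d)//B3LYP-D3(BJ)/def2-SVP, in electronic energy in the gas phase, raises the barrier, counted from the separated molecules, by 9.8 kcal/mol. The second of the pair places the step at an 11.9 kcal/mol barrier at M06-2X/6-31G(d)//B3LYP-D3(BJ)/def2-SVP in the gas phase, in electronic energy, above the separated molecules. For the two sides it offers a reaction energy of -50.4 kcal/mol at M06-2X/6-31G(d)//B3LYP-D3(BJ)/def2-SVP in the gas phase, in electronic energy, between the separate, relaxed molecules of the two sides. Going from B3LYP-D3(BJ)/def2-SVP to M06-2X/6-31G(d)//B3LYP-D3(BJ)/def2-SVP, in electronic energy in the gas phase, raises the barrier, counted from the separated molecules, by 4.9 kcal/mol.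

The last level brings a third basis set and a further functional. On the same geometries, it yields a 15.6 kcal/mol barrier at ωB97X-D/def2-TZVP//B3LYP-D3(BJ)/def2-SVP in the gas phase, in electronic energy, above the separated molecules. For the two sides there is a reaction energy of -44.8 kcal/mol at ωB97X-D/def2-TZVP//B3LYP-D3(BJ)/def2-SVP in the gas phase, in electronic energy, between the separate, relaxed molecules of the two sides. Going from B3LYP-D3(BJ)/def2-SVP to ωB97X-D/def2-TZVP//B3LYP-D3(BJ)/def2-SVP, in electronic energy in the gas phase, raises the barrier, counted from the separated molecules, by 8.6 kcal/mol.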